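What the forecaster could see was the pair of drawn structures, the list of bonds that change, and the method to be used; what it could not see was any energy, any length or any bond order from the calculation. The reactant is `[H]/N=[C:6](/N)[NH:1][N:2]=[CH2:8]` and the product is `[H]/N=[C:6](/N)[N+:2](=[CH2:8])[NH-:1]`. In the reactant the amidine carbon C6 is attached to N1, the nitrogen that carries a hydrogen, and N1 is joined to N2, the nitrogen of the methylene imine. In the product C6 is attached to N2, which is drawn with a positive formal charge, and N1 is drawn with a negative one. N1-C6 breaks and C6-N2 forms, and the two nitrogen atoms remain joined throughout.

The forecaster pictured a triangular arrangement in which C6 would be partly bonded to both nitrogen atoms at once. It reasoned that N2 would be a poor partner for the incoming carbon, and that the approach would be awkward in geometry and poorly stabilised. The forecaster argued that a three-centre migration across a nitrogen-nitrogen bond should therefore cost a great deal of energy. The forecaster judged that the charge-separated product would lie high above the reactant in a medium that offers it no stabilisation. From this the forecaster inferred that the transition state should be late, with the new bond expected to be fairly short and the old one expected to be clearly stretched.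

The geometry comes before the energies. In the optimised structures the bond that is given up starts as N1-C6 at 1.41 Å at the reactant end of the path, and the bond that replaces it ends as C6-N2 at 1.50 Å at the product end of the path. The saddle point located between them has C6-N2 at 1.78 Å at the transition state. On that distance, the forecast of 1.80 Å for C6-N2 was 0.02 Å too long, which counts as a hit. The other side of the triangle is N1-C6 at 1.92 Å. The forecast of 1.85 Å for N1-C6 was 0.07 Å too short, which counts as a hit.

The energy of this arrangement needs a convention, stated once: what follows is electronic energy at ωB97M-V/def2-TZVP on geometries from B3LYP-D3(BJ)/def2-SVP in the gas phase wherever nothing else is named, with each barrier counted from the minimum at the reactant end of the path. The product end of the path corresponds to a 30.6 kcal/mol reaction energy in electronic energy between the minima at the two ends of the path at ωB97M-V/def2-TZVP//B3LYP-D3(BJ)/def2-SVP in the gas phase. For the migration itself the calculation finds a barrier in electronic energy above the minimum at the reactant end of the path at ωB97M-V/def2-TZVP//B3LYP-D3(BJ)/def2-SVP in the gas phase that comes to 74.6 kcal/mol. As to the height, the blind forecast of 48.0 kcal/mol for the barrier in electronic energy above the minimum at the reactant end of the path at ωB97M-V/def2-TZVP//B3LYP-D3(BJ)/def2-SVP in the gas phase was 26.6 kcal/mol too low.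

What remains is the place of the saddle point between the two minima, which is read from bond orders; by bond order is meant the Wiberg bond order in the IAO basis, by charge the IAO charge, at B3LYP-D3(BJ)/def2-SVP. The computed values are a C6-N2 bond order of 0.45 at the transition state and an N1-C6 bond order of 0.36. Expressed as progress, C6-N2 has made 51% of its change in bond order, and N1-C6 has made 67% of its change in bond order. In the same analysis the two forming and breaking bonds have made 59% of their change in bond order on average, and along the path the bonds change in one stage. Regarding the character of the saddle point, the blind forecast that the transition state would be late does not hold: the transition state is central.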